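A: Seeing `CO[C@H:9]1[C:1](=O)[CH:2]=[C:5]1c1ccc(C)cc1>>CO/[CH:9]=[C:5](/c1ccc(C)cc1)[CH:2]=[C:1]=O`, the forecaster thought the methoxy group on C9 and the aryl group on C5 should ease the ring opening. The step drawn here, read from left to right, is an electrocyclic ring opening of a cyclobutenone to a vinylketene.

B: Which bonds does the drawing change?

A: C1-C9 breaks. C1-C2 rises to a double bond, C5-C9 rises to a double bond, and C2-C5 drops to a single bond. C9 keeps its methoxy group and C5 keeps the methylphenyl ring.

B: What did the forecaster make of the two groups?

A: The forecaster reasoned that the lone pair of the methoxy group should help during an outward rotation of that group, but mistook the direction, which is inward here, as the drawn product has the methoxy group cis to C2. It argued that the aryl group should add conjugation at the transition state and in the product. The forecaster judged that the barrier should come out under that of the parent ring.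

B: And the bond that breaks?

A: The forecaster pictured C1-C9 stretched past a normal single bond and still unbroken at the transition state.

B: Where on the path did it place that point?

A: The forecaster expected conjugation in the product to make the step close to thermoneutral. The forecaster concluded that the transition state should be central.

B: Then to the calculation. What are its terms?

A: Unless something else is named, an energy here is a free energy (low modes after Grimme, 1 M) at ωB97M-V/def2-TZVP on geometries from B3LYP-D3(BJ)/def2-SVP in the gas phase, and a barrier is counted from the minimum at the reactant end of the path. The path has a single stage.

B: How do the two ends of that path compare?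

A: Between `CO[C@H]1C(=O)C=C1c1ccc(C)cc1` and `CO/C=C(\C=C=O)c1ccc(C)cc1` stands a 3.3 kcal/mol reaction energy in free energy (low modes after Grimme, 1 M) between the minima at the two ends of the path at ωB97M-V/def2-TZVP//B3LYP-D3(BJ)/def2-SVP in the gas phase.

B: And the climb?

A: The climb comes out as a 35.2 kcal/mol barrier in free energy (low modes after Grimme, 1 M) above the minimum at the reactant end of the path at ωB97M-V/def2-TZVP//B3LYP-D3(BJ)/def2-SVP in the gas phase. The blind forecast of 25.0 kcal/mol for the barrier in free energy (low modes after Grimme, 1 M) above the minimum at the reactant end of the path at ωB97M-V/def2-TZVP//B3LYP-D3(BJ)/def2-SVP in the gas phase came out 10.2 kcal/mol too low.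

B: How long is the ring bond that opens?

A: The optimised structures have C1-C9 at 1.58 Å at the reactant end of the path and C1-C9 at 2.12 Å at the transition state. The forecast of 2.10 Å for C1-C9 came out 0.02 Å too short, which counts as a hit.

B: What about the charges on the two carbons of that bond?

A: The charges are IAO charges and the bond orders are of Wiberg's kind, in the IAO basis, at B3LYP-D3(BJ)/def2-SVP. For the carbonyl carbon, the calculation pairs C1 with a charge of 0.34 e at the reactant end of the path with C1 with a charge of 0.36 e at the transition state. For the carbon with the methoxy group, it pairs C9 with a charge of 0.03 e at the reactant end of the path with C9 with a charge of -0.01 e at the transition state.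

B: How far have the bonds come at the saddle point?

A: The ring bond shows a C1-C9 bond order of 0.40. The bonds around it show a C1-C2 bond order of 1.36, a C5-C9 bond order of 1.23 and a C2-C5 bond order of 1.32. C1-C9 has covered 57% of the way to its product bond order. The blind forecast that the transition state would be central holds: the saddle point is central.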